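`[H]/N=C(\C(C)=O)[CH-:5]/[N+](C)=[CH:8]\[CH3:9]`

C5-H9 has to form and C9-H9 has to break in the step `[H]/N=C(\C(C)=O)[CH-:5]/[N+](C)=[CH:8]\[CH3:9]>>[H]/N=C(\C(C)=O)[CH2:5]N(C)[CH:8]=[CH2:9]`.

On the left, H9 stands on C9, the methyl carbon attached to C8. C8 is double-bonded to a nitrogen with a formal positive charge, and that nitrogen is attached to C5, which carries a formal negative charge. The nitrogen also bears a methyl group. The carbon next to C5 bears an imine group and a ketone group, and both are drawn unchanged on the right.

On the right, the former H9 stands on C5, both formal charges are gone, and the nitrogen has three single bonds. So C5-H9 forms, C9-H9 breaks and C8-C9 rises to a double bond. One hydrogen passes between the two ends of the chain of C5, the nitrogen, C8 and C9.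

The saddle point of this step and the minima on both sides were optimised at B3LYP-D3(BJ)/def2-SVP, in the gas phase. Every other level here is a single point on those geometries. Three questions are open. How high is the barrier to this transfer? What is the energy of the step from end to end? How far does each number differ from level to level?

The barrier comes before the rest. Unless something else is named, an energy here is an electronic energy at B3LYP-D3(BJ)/def2-SVP in the gas phase, and a barrier is counted from the minimum at the reactant end of the path. For the transfer of H9 from C9 to C5, the calculation gives a barrier in electronic energy above the minimum at the reactant end of the path at B3LYP-D3(BJ)/def2-SVP in the gas phase that comes to 24.1 kcal/mol.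

And from end to end? The step from the charged structure to the neutral one has a reaction energy in electronic energy between the minima at the two ends of the path at B3LYP-D3(BJ)/def2-SVP in the gas phase that comes to -18.9 kcal/mol.

What does B3LYP/def2-SVP give for the step? The transfer of H9 comes out at a barrier in electronic energy above the minimum at the reactant end of the path at B3LYP/def2-SVP//B3LYP-D3(BJ)/def2-SVP in the gas phase that comes to 23.6 kcal/mol. For the two ends of the path there is a reaction energy in electronic energy between the minima at the two ends of the path at B3LYP/def2-SVP//B3LYP-D3(BJ)/def2-SVP in the gas phase that comes to -20.2 kcal/mol. How far apart are the two barriers? Set against B3LYP-D3(BJ)/def2-SVP, B3LYP/def2-SVP//B3LYP-D3(BJ)/def2-SVP moves the barrier, counted from the minimum at the reactant end of the path, by 0.4 kcal/mol, which counts as about the same, both in electronic energy in the gas phase.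

Next comes M06-2X/def2-TZVP, which differs in both functional and basis set. For the transfer of H9, the calculation returns a barrier in electronic energy above the minimum at the reactant end of the path at M06-2X/def2-TZVP//B3LYP-D3(BJ)/def2-SVP in the gas phase that comes to 26.5 kcal/mol. The step from end to end has a reaction energy in electronic energy between the minima at the two ends of the path at M06-2X/def2-TZVP//B3LYP-D3(BJ)/def2-SVP in the gas phase that comes to -20.8 kcal/mol. The difference in the barrier can now be stated. Set against B3LYP-D3(BJ)/def2-SVP, M06-2X/def2-TZVP//B3LYP-D3(BJ)/def2-SVP raises the barrier, counted from the minimum at the reactant end of the path, by 2.5 kcal/mol, both in electronic energy in the gas phase.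

One more level remains. The hydrogen transfer from C9 to C5 has a barrier in electronic energy above the minimum at the reactant end of the path at ωB97M-V/def2-TZVP//B3LYP-D3(BJ)/def2-SVP in the gas phase that comes to 23.5 kcal/mol. Between the charged and the neutral structure the calculation finds a reaction energy in electronic energy between the minima at the two ends of the path at ωB97M-V/def2-TZVP//B3LYP-D3(BJ)/def2-SVP in the gas phase that comes to -23.2 kcal/mol. That leaves the difference in the barrier. Set against B3LYP-D3(BJ)/def2-SVP, ωB97M-V/def2-TZVP//B3LYP-D3(BJ)/def2-SVP moves the barrier, counted from the minimum at the reactant end of the path, by 0.6 kcal/mol, which counts as about the same, both in electronic energy in the gas phase.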